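In `Cc1cc(-c2ccoc2)c[c:7]([N:5]=[N+:6]=[N-:1])[n:4]1>>Cc1cc(-c2ccoc2)c[c:7]2[n:5][n:6][n:1][n:4]12` one bond has to be made, N4-N1, and none is drawn as broken. N4 is the nitrogen of the six-membered ring, and it is bonded to C7. C7 carries a chain of three nitrogens, with N5 bonded to C7, N6 in the middle and N1 at the free end. C7-N5, N5-N6 and N6-N1 stand on both sides of the arrow, drawn differently. The methyl group and the furan ring are drawn alike on both sides.

What does the new bond build? Closing N4-N1 makes a ring of five atoms in the product, C7, N5, N6, N1 and N4, and this ring shares C7 and N4 with the six-membered ring. The step drawn here, read from left to right, is an azide-tetrazole ring closure.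

Where does the path come from? The saddle point and the minima on both sides were optimised at B3LYP-D3(BJ)/def2-SVP. Every other level in this text is a single point on those geometries. What is open can be put as questions: how high is the barrier at each level, what separates the two ends of the path, and how far does each barrier lie from the one at the level of the geometry?

What does the climb cost at the level of the geometry? Energies are given in electronic energy at B3LYP-D3(BJ)/def2-SVP in the gas phase and a barrier is counted from the minimum at the reactant end of the path, unless something else is named. Here the calculation finds a barrier that comes to 19.5 kcal/mol above the minimum at the reactant end of the path, in electronic energy at B3LYP-D3(BJ)/def2-SVP in the gas phase.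

And at the other levels? Two of them share the name of a functional and differ in basis set. The first of this pair yields a barrier that comes to 20.4 kcal/mol above the minimum at the reactant end of the path, in electronic energy at M06-2X/6-31G(d)//B3LYP-D3(BJ)/def2-SVP in the gas phase. The second arrives at a barrier that comes to 21.8 kcal/mol above the minimum at the reactant end of the path, in electronic energy at M06-2X/6-311+G(d,p)//B3LYP-D3(BJ)/def2-SVP in the gas phase. One level with another name remains, and there the step has a barrier that comes to 19.4 kcal/mol above the minimum at the reactant end of the path, in electronic energy at ωB97M-V/def2-TZVP//B3LYP-D3(BJ)/def2-SVP in the gas phase.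

How do the two ends of the path stand against each other? The step shows a reaction energy that comes to -0.8 kcal/mol between the minima at the two ends of the path, in electronic energy at B3LYP-D3(BJ)/def2-SVP in the gas phase. Taking the pair in the same sequence, the step has a reaction energy that comes to -7.0 kcal/mol between the minima at the two ends of the path, in electronic energy at M06-2X/6-31G(d)//B3LYP-D3(BJ)/def2-SVP in the gas phase. The second of the pair brings a reaction energy that comes to -4.3 kcal/mol between the minima at the two ends of the path, in electronic energy at M06-2X/6-311+G(d,p)//B3LYP-D3(BJ)/def2-SVP in the gas phase. The remaining level closes the row with a reaction energy that comes to -5.8 kcal/mol between the minima at the two ends of the path, in electronic energy at ωB97M-V/def2-TZVP//B3LYP-D3(BJ)/def2-SVP in the gas phase.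

How far does each single-point barrier lie from the one at the level of the geometry? The levels come in the sequence used above. From B3LYP-D3(BJ)/def2-SVP to M06-2X/6-31G(d)//B3LYP-D3(BJ)/def2-SVP the barrier, counted from the minimum at the reactant end of the path, moves by 0.9 kcal/mol: the two values count as about the same; both barriers are in electronic energy in the gas phase. For the second member of the pair, from B3LYP-D3(BJ)/def2-SVP to M06-2X/6-311+G(d,p)//B3LYP-D3(BJ)/def2-SVP the barrier, counted from the minimum at the reactant end of the path, rises by 2.3 kcal/mol; both barriers are in electronic energy in the gas phase. For the remaining level, from B3LYP-D3(BJ)/def2-SVP to ωB97M-V/def2-TZVP//B3LYP-D3(BJ)/def2-SVP the barrier, counted from the minimum at the reactant end of the path, moves by 0.1 kcal/mol: the two values count as about the same; both barriers are in electronic energy in the gas phase.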